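`C[C:10]1=[C:6](Cl)[C:3](=O)[C:1](=[O:9])[N:7]1C>>C/[C:10]([C:6](Cl)=[C:3]=O)=[N:7]\C.[C-:1]#[O+:9]`

`CCOC(=O)[C:6]1=[C:10](C)[N:7](C)[C:1](=[O:9])[C:3]1=[O:2]>>CCOC(=O)[C:6](/[C:10](C)=[N:7]/C)=[C:3]=[O:2].[C-:1]#[O+:9]`

The two reactions shown share their class: either one, taken from left to right as drawn, is a loss of carbon monoxide from a pyrrole-2,3-dione to an imidoylketene.

Both reactions share one reacting core. The left-hand side of each is a single molecule with a five-membered ring of N7, C1, C3, C6 and C10, in which C1 carries O9 as a carbonyl oxygen and C3 carries a second carbonyl oxygen. The right-hand side of each holds two molecules: an open-chain imidoylketene and carbon monoxide. The ring bonds N7-C1 and C1-C3 are gone on the right-hand side, and the ring is open. C1 stands with O9 alone, and C1-O9 is drawn as a triple bond. N7-C10 rises to a double bond. C3-C6 rises to a double bond, and C3 is the central carbon of the ketene unit. C6-C10 drops to a single bond. The one group that is changed sits on C6: the chloro member has a chlorine atom there, the ethoxycarbonyl member an ester group bonded through its carbonyl carbon. On both sides the group stands on C6, itself an atom whose bonds change, and C6 is next to C3, whose bond to C1 is gone.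

Lower means further towards the negative; at 1.0 kcal/mol or less apart, two reaction energies are too close to call; in the solvent model no structure is relaxed again: reactants and products stand as optimised in the gas phase; one definition serves both members: right-hand side less left-hand side, taken between the separate, relaxed molecules of the two sides; the four reaction energies are electronic energies, computed at B3LYP-D3(BJ)/def2-SVP. Taken in the gas phase, the reaction energy is 47.3 kcal/mol in the chloro member's case and 41.7 kcal/mol in the ethoxycarbonyl member's; the ethoxycarbonyl member's reaction energy is the lower of the two, by 5.6 kcal/mol. For the reaction energy in a conductor-like polarizable continuum model of acetonitrile the calculation returns 53.2 kcal/mol for the chloro member and 48.5 kcal/mol for the ethoxycarbonyl member: a difference of 4.7 kcal/mol, and the ethoxycarbonyl member lies lower. The difference, the ethoxycarbonyl member's reaction energy less the chloro member's, is itself a reaction energy: that of a formal exchange, the ethoxycarbonyl member's reaction run forwards and the chloro member's run backwards. As the medium changes, the chloro member's reaction energy shifts by +5.9 kcal/mol, the ethoxycarbonyl member's by +6.8 kcal/mol; with its sign, the difference is -5.6 kcal/mol before and -4.7 kcal/mol after the change, 0.9 kcal/mol apart. From 139 reactions of this class 202 pairs were formed and counted: one reaction energy shifts by 4.5 kcal/mol and a pair's difference by 0.7 kcal/mol (median sizes); in eight pairs out of ten the difference changes by 1.6 kcal/mol at most; ranking is possible in the gas phase for 150 pairs: in the conductor-like model of acetonitrile the ranking comes out the same in 135, opposite in none, too close to call in 15; this pair was itself counted. For a pair of the class that was not counted, the difference in the gas phase is kept as the estimate in the conductor-like model of acetonitrile, with 1.6 kcal/mol either way covering eight cases out of ten; the lower member stays the lower in 135 of 150 pairs that can be ranked; for a single reaction energy the median shift is 4.5 kcal/mol, two times the difference's 0.7 kcal/mol or more; agreement between the two settings is counted; the accuracy of the continuum model is a separate matter. For this pair the rule is off by 0.9 kcal/mol, a miss within the 1.6 kcal/mol that covers eight pairs in ten; the ethoxycarbonyl member stays the lower member, in the gas phase and in the conductor-like model of acetonitrile.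

How often such an estimate holds was counted on some computed cases of the class; for further cases it may hold less often.

The gas-phase reaction energies are better taken from ωB97M-V/def2-TZVP, which on the same geometries gives +37.7 kcal/mol for the chloro member and +31.4 kcal/mol for the ethoxycarbonyl member.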